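Which bonds have to be made and broken in `COC(=O)C[N+:8]([BH-:1](C)C)=[C:4](C)C>>COC(=O)C[N:8]([B:1](C)C)[CH:4](C)C`, and what stands on each side of this step?

H1-C4 has to be made and B1-H1 has to be broken: one new bond and one lost, with the hydrogen atom H1 passing from B1 to C4.

The step drawn here, read from left to right, is a hydride shift from boron to carbon in the Lewis adduct of a borane and an imine. The step starts from the Lewis adduct of the borane and the imine, and the B-N bond stays; the saddle point and the path are computed here for that adduct alone, in the gas phase.

Let us take the left side atom by atom. It is one molecule, with a formal positive charge on N8 and a formal negative charge on B1, and the two charges cancel to a neutral whole. B1 carries H1 and two methyl groups. C4 is the carbon end of the carbon-nitrogen double bond, and it carries two methyl groups. N8 carries a methylene group, and that methylene leads on to a methyl ester.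

The right side is also one molecule, neutral, with no formal charge on any atom. B1 now has three bonds where it had four, and its negative charge is gone. The former H1 is now bonded to C4, and C4 with its two methyl groups makes an isopropyl group on N8. C4-N8 drops to a single bond, and the positive charge on N8 is gone as well.

The two reaction energies told here are taken between the reactant and the product, each at its lowest located minimum, as the product side's energy less the reactant side's; a single level serves throughout, B3LYP-D3(BJ)/def2-SVP in the gas phase, for geometries and harmonic frequencies too; throughout this class one molecule becomes another. The correction of this step is +1.7 kcal/mol: its reaction energy is -30.6 kcal/mol in electronic energy and -28.9 kcal/mol with zero-point energy. Zero-point energy is what vibrations hold even at absolute zero; no molecule is gained or lost here, so the correction reflects stiffer or softer vibrations, not more or fewer of them. Taking every class together, over 14,077 computed steps in which one molecule becomes another, none larger than 26 non-hydrogen atoms, the corrections centre on a median of 0.0 kcal/mol, with four in five between -0.9 kcal/mol and +1.8 kcal/mol; without a class to go by, the estimate is the electronic reaction energy itself, give or take 1.8 kcal/mol. Narrowed to this class (90 counted steps) the median correction is +1.8 kcal/mol and four in five fall between +1.1 kcal/mol and +2.8 kcal/mol; this step lies inside that range. The finer rule puts the reaction energy with zero-point energy of a further step of the class at its electronic reaction energy plus 1.8 kcal/mol, margin 1.0 kcal/mol (how far that range reaches from its median); the two margins come from how far the corrections scatter; the error of the level itself is in neither. This step by the coarser rule: -30.6 kcal/mol unchanged, against -28.9 kcal/mol from the calculation, a gap of 1.7 kcal/mol, inside that rule's margin of 1.8 kcal/mol. The class's rule on this step: -30.6 kcal/mol plus 1.8 kcal/mol gives -28.8 kcal/mol, 0.1 kcal/mol from the computed -28.9 kcal/mol, inside the class's margin of 1.0 kcal/mol; on this step the class's rule is the closer of the two.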